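On seeing `[CH2:5]=[CH:7]/[CH:4]=[CH:6]\[CH:3]=[CH:9]\c1ccccc1Cl`, the forecaster thought of a ring closure across the ends of the three conjugated double bonds. What can be read off the drawing before any guess is made? The chain runs from C9, which carries the chlorophenyl group, through C3, C6, C4 and C7 to the methylene end C5. In the product `Clc1ccccc1[C@@H:9]1[CH:3]=[CH:6][CH:4]=[CH:7][CH2:5]1` the bond C5-C9 forms and a six-membered ring results. C5-C7 drops to a single bond, as do C4-C6 and C3-C9. C7-C4 rises to a double bond, and C6-C3 rises to a double bond.

How high did the climb look from the drawing alone? The forecaster reasoned that the aryl group on C9 would be conjugated with the chain in the open form, and that part of this conjugation would be lost as C9 turns pyramidal. That effect should push the barrier up. The forecaster thought that the chlorine next to the point of attachment would twist the aryl group out of conjugation, and that this twist should partly cancel the first effect. It reasoned that the two chain ends would approach in a well-organised way, so the barrier was expected to lie in the ordinary range for closures of this kind.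

How close would the two ends have to come? The forecaster pictured six delocalised electrons at the saddle point, and it reasoned that the forming bond should therefore still be quite long there. Where on the path would the saddle point lie? The forecaster argued that the step would release energy, since a pi bond is exchanged for a sigma bond, and it concluded that the transition state should be early.

Now each question needs its number. A convention must come ahead of any energy: energies are given in electronic energy at ωB97M-V/def2-TZVP//B3LYP-D3(BJ)/def2-SVP in the gas phase, unless something else is named, and a barrier is counted from the minimum at the reactant end of the path. For the closure the calculation finds a 20.3 kcal/mol barrier in electronic energy above the minimum at the reactant end of the path at ωB97M-V/def2-TZVP//B3LYP-D3(BJ)/def2-SVP in the gas phase. Against that number, the blind forecast of 28.0 kcal/mol for the barrier in electronic energy above the minimum at the reactant end of the path at ωB97M-V/def2-TZVP//B3LYP-D3(BJ)/def2-SVP in the gas phase came out 7.7 kcal/mol too high. The other end of the path has to be known as well, and it comes out as a -24.9 kcal/mol reaction energy in electronic energy between the minima at the two ends of the path at ωB97M-V/def2-TZVP//B3LYP-D3(BJ)/def2-SVP in the gas phase.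

What is the gap between the chain ends at the top of the climb? The optimised saddle point has a C5-C9 distance of 2.28 Å at the transition state, to be set beside a C5-C9 distance of 1.55 Å at the product end of the path. The blind forecast of 2.15 Å for C5-C9 at the transition state came out 0.13 Å too short, which counts as a hit.

How far have the bonds come at that point? One definition is needed here: charges are IAO charges and bond orders are Wiberg bond orders in the IAO basis, at B3LYP-D3(BJ)/def2-SVP. The new bond shows a C5-C9 bond order of 0.39 at the transition state, and C5-C9 stands at 39% of its change in bond order. Of the bonds drawn double in the open chain, the computed structure has a C5-C7 bond order of 1.46, a C4-C6 bond order of 1.39 and a C3-C9 bond order of 1.37. The two bonds drawn single in the chain carry a C7-C4 bond order of 1.45 and a C6-C3 bond order of 1.48. Does the change come in separate phases? In the calculation, along the path the bonds change in one stage. That leaves the place of the saddle point on the path: the blind forecast that the transition state would be early holds: the saddle point is early.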